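`C=C[N:6]=[N+:9]=[N-:5].C[C:2]#[C:8]C1CCC1`

N6-C2 and N5-C8 are the bonds I have to make, and I read them off `C=C[N:6]=[N+:9]=[N-:5].C[C:2]#[C:8]C1CCC1>>C=C[n:6]1[n:9][n:5][c:8](C2CCC2)[c:2]1C`. The drawing marks no bond as broken outright. N6 carries the vinyl group in `C=C[N:6]=[N+:9]=[N-:5]`. N9 stands in the middle of the azide chain, and N5 stands at its end. In `C[C:2]#[C:8]C1CCC1`, C2 carries the methyl group and C8 carries the cyclobutyl ring. The product `C=Cn1nnc(C2CCC2)c1C` holds a five-membered ring of three nitrogens and two carbons.

The step drawn here, read from left to right, is a 1,3-dipolar cycloaddition of an azide to an alkyne.

That settles the structures. Now my questions. How high is the climb to the saddle point? Which kind of energy do I quote for it? From which zero do I count it?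

I need a convention before I need a number. Here the level is ωB97M-V/def2-TZVP//B3LYP-D3(BJ)/def2-SVP in the gas phase, energies are told in electronic energy and a barrier is measured from the separated molecules, save where something else is named.

I start with the bare electronic energy. The calculation gives a barrier of 21.0 kcal/mol at ωB97M-V/def2-TZVP//B3LYP-D3(BJ)/def2-SVP in the gas phase, in electronic energy, above the separated molecules. Now I go through the kinds of energy, one at a time, and I keep the zero where it is.

One rung along, I land on a barrier of 21.6 kcal/mol at ωB97M-V/def2-TZVP//B3LYP-D3(BJ)/def2-SVP in the gas phase, in electronic energy with zero-point energy, above the separated molecules. On the next rung I get a barrier of 21.3 kcal/mol at ωB97M-V/def2-TZVP//B3LYP-D3(BJ)/def2-SVP in the gas phase, in enthalpy, above the separated molecules.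

The free energy of activation is the gap in free energy between the saddle point and its starting state, which is the enthalpy gap minus temperature times the entropy gap. The computed value is a barrier of 34.3 kcal/mol at ωB97M-V/def2-TZVP//B3LYP-D3(BJ)/def2-SVP in the gas phase, in free energy (harmonic, 1 atm), above the separated molecules.

I change the treatment of the low modes. That gives a barrier of 34.9 kcal/mol at ωB97M-V/def2-TZVP//B3LYP-D3(BJ)/def2-SVP in the gas phase, in free energy (low modes after Grimme, 1 atm), above the separated molecules.

Then I change the standard state, and I do it for both treatments. With harmonic modes I have a barrier of 32.4 kcal/mol at ωB97M-V/def2-TZVP//B3LYP-D3(BJ)/def2-SVP in the gas phase, in free energy (harmonic, 1 M), above the separated molecules. With the other treatment I have a barrier of 33.0 kcal/mol at ωB97M-V/def2-TZVP//B3LYP-D3(BJ)/def2-SVP in the gas phase, in free energy (low modes after Grimme, 1 M), above the separated molecules.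

Now the zero itself. Two partners can be counted from apart, or from the complex they form. I move to the complex. The saddle point then carries a barrier of 25.5 kcal/mol at ωB97M-V/def2-TZVP//B3LYP-D3(BJ)/def2-SVP in the gas phase, in electronic energy, above the complex of the two partners. The same move in free energy brings a barrier of 27.2 kcal/mol at ωB97M-V/def2-TZVP//B3LYP-D3(BJ)/def2-SVP in the gas phase, in free energy (harmonic, 1 M), above the complex of the two partners.

How far apart do the two zeros lie? I set them side by side. Counted from the complex of the two partners the barrier in electronic energy at B3LYP-D3(BJ)/def2-SVP in the gas phase is 6.0 kcal/mol higher than counted from the separated molecules. Keep basis-set superposition in mind: with a double-zeta basis, partners that sit close use each other's basis functions, so the complex and the saddle point both come out a few kcal/mol too low relative to the separated molecules.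

Last question: where does the step lead? The path ends with a -64.8 kcal/mol reaction energy at B3LYP-D3(BJ)/def2-SVP in the gas phase, in electronic energy, between the minima at the two ends of the path. I also have a -66.9 kcal/mol reaction energy at ωB97M-V/def2-TZVP//B3LYP-D3(BJ)/def2-SVP in the gas phase, in electronic energy, between the minima at the two ends of the path.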